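How high is the barrier for this step? We will get there, but a barrier makes sense once you can see what climbs it, and the drawing comes first.

`[Pd:6]([Br:2])([C@@H:1]([CH2:5]c1sc(nc1)NC(NS(=O)(c1cc(CC)ccc1)=O)=O)C(OC)=O)<-[P:3](c1ccccc1-c1ccccc1)(C(C)(C)C)C(C)(C)C>>[PdH:6]<-1([Br:2])(<-[CH:5](=[CH:1]1C(=O)OC)c1sc(NC(NS(=O)(c2cc(ccc2)CC)=O)=O)nc1)<-[P:3](c1c(-c2ccccc2)cccc1)(C(C)(C)C)C(C)(C)C`

The step is a beta-hydride elimination at palladium. Begin with the starting form and walk outward from the metal. Pd6 is bonded to C1, and C1 carries a methyl ester. C1-C5 leads on to C5, which holds H5 and a thiazole ring. That ring carries a urea chain, and the chain ends in a sulfonyl group on an ethyl-substituted phenyl ring. This chain stays untouched from one side of the step to the other. The source of the energies and coordinates is a neural network potential, OrbMol v2.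

Look next at what else sits on the metal. The ligands of Pd6 at the start include a biphenylyl di-tert-butylphosphine and bromide. Then find the atoms that move. In the drawing Pd6-H5 forms while C5-H5 breaks; C5 joins Pd6 as part of the bound alkene. C1 stays on Pd6 as the other end of that alkene. This is a single step of the cycle, from a complex treated as already formed.

The drawing leaves some matters open, and each makes a fair question. What holds H5 and C5 before the hydrogen moves? At the start H5 and C5 are held by Pd6 in an agostic contact that is not drawn. How do the groups sit around Pd6? On Pd6, C1 lies opposite P3 at the start and the former H5 opposite Br2 at the end; forms with the ligands rearranged were not computed. And how do the ester and the thiazole ring stand on the new alkene? At the end the two groups on the bound alkene stand on opposite sides of the double bond.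

Now let the distances tell the shape, beginning with the hydrogen in transit. C5-H5 runs from 1.21 Å at the start to 1.67 Å in the transition structure. Pd6-H5 is 1.54 Å at the saddle point and 1.51 Å at the end. Turn next to the carbon framework, which ends as a side-on hold on the metal. Pd6-C5 passes from 2.31 Å at the start to 2.26 Å at the transition state. Pd6-C1 passes from 2.04 Å at the start to 2.16 Å at the saddle point and to 2.36 Å at the end. C1-C5 is 1.48 Å at the start, 1.40 Å at the saddle point and 1.36 Å at the end. The remaining ligands come last. At the saddle point Pd6-P3 stands at 2.35 Å; it is 2.41 Å at the start and 2.30 Å at the end. At the start Pd6-Br2 is 2.48 Å, at the saddle point 2.54 Å, at the end 2.58 Å.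

Now for your question. OrbMol v2 approximates ωB97M-V/def2-TZVPD, and a small network taught at this level on similar steps corrected the electronic energies. What scale do we read the climb on? Barriers start from the starting form, in gas-phase electronic energy. On that scale the step passes through a saddle point 3.6 kcal/mol above the start. One initial conformer stands behind the barrier. End minus start is 0.8 kcal/mol, too little to call one the lower. Take stock of both directions over the saddle. In one direction, forward or back, the barrier lies near the method's error. One last note for your sums. Electronic energies contain no zero-point energy, and a hydrogen moves in this step.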